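`C[C:3]1=[C:11](Br)[C@@H:1]2[CH:2]=[CH:9][C@H:10]1[C:6](=O)[O:8]2`

Let us begin with what sits where on the board. C3 carries the methyl group and C11 carries the bromine atom, and these two carbons share a double bond. C11 is joined to C1, which holds the bridging oxygen O8. C3 is joined to C10, which holds the carbonyl carbon C6. C2 and C9 share the other double bond, and C9 is joined to C10. O8 and C6 make up the lactone bridge, and C6 also carries a carbonyl oxygen.

Here is the step as drawn: `C[C:3]1=[C:11](Br)[C@@H:1]2[CH:2]=[CH:9][C@H:10]1[C:6](=O)[O:8]2>>O=[C:6]=[O:8].C[c:3]1[cH:10][cH:9][cH:2][cH:1][c:11]1Br`.

As drawn, from left to right, this step is a retro-Diels-Alder loss of carbon dioxide from the bicyclic adduct of a 2-pyrone and an alkyne.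

Two bonds break, C10-C6 and C1-O8. C6 and O8 leave as carbon dioxide, and the six carbons C1, C2, C9, C10, C3 and C11 remain as a benzene ring.

The forecaster expected a large driving force from a benzene ring and carbon dioxide, so the transition state should lie early. The forecaster reasoned that C1-O8 was the weaker and more polar bond and would stretch with help from the lone pairs of O8, but was mistaken about that help, since lone-pair donation from O8 weakens the neighbouring C10-C6 bond instead. On that mistaken premise, C10-C6 was expected to follow because it was thought to have no such help. The forecaster pictured a single passage with no intermediate on the way. The forecaster judged the barrier from how readily a bridged lactone should lose carbon dioxide when a benzene ring forms, and it assumed the methyl group and the bromine atom to be spectators.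

Now we walk along the path. Energies are given in electronic energy at B3LYP-D3(BJ)/def2-SVP in the gas phase, unless something else is named, and a barrier is counted from the minimum at the reactant end of the path. Bond orders are Wiberg bond orders in the IAO basis.

We watch C1-O8 and C10-C6, and at 24% of the stretch of the path in which the bonds change the electronic energy at B3LYP-D3(BJ)/def2-SVP in the gas phase is 13.2 kcal/mol above the minimum at the reactant end of the path, with C10-C6 at 1.66 Å (bond order 0.77), C1-O8 at 1.82 Å (0.61).

Where does the transition state lie? The transition state lies at 35% of the stretch of the path in which the bonds change.

How high is that saddle point? The calculation gives a barrier of 19.9 kcal/mol in electronic energy above the minimum at the reactant end of the path at ωB97M-V/def2-TZVP//B3LYP-D3(BJ)/def2-SVP in the gas phase. Beside it stands a barrier of 15.3 kcal/mol in electronic energy above the minimum at the reactant end of the path at B3LYP-D3(BJ)/def2-SVP in the gas phase. The blind forecast of 24.0 kcal/mol for the barrier in electronic energy above the minimum at the reactant end of the path at B3LYP-D3(BJ)/def2-SVP in the gas phase came out 8.7 kcal/mol too high.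

In terms of bond order at the saddle point, the blind forecast that the transition state would be early holds: the two breaking bonds have made 39% of their change in bond order at the transition state, on average: by that measure (under 40% early, over 60% late) it is early; where it lies on the way, in per cent of the stretch, is another measure.

Do C1-O8 and C10-C6 change together or one after the other? The blind forecast that C1-O8 would change before C10-C6 along the path holds: along the path C10-C6 lags behind C1-O8. C1-O8 reaches half of its change at 35% of the stretch of the path in which the bonds change, and C10-C6 reaches half of its change at 51% of that stretch.

As to the shape, the blind forecast that the path would run in one stage holds: along the path the bonds change in one stage.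

We look once more at C10-C6 and C1-O8, and at 52% of the stretch of the path in which the bonds change the electronic energy at B3LYP-D3(BJ)/def2-SVP in the gas phase is 10.5 kcal/mol above the minimum at the reactant end of the path, with C10-C6 at 1.90 Å (bond order 0.44), C1-O8 at 2.08 Å (0.22).

The point at 52% of that stretch is not the path's end: its energy stands 62.6 kcal/mol above the minimum at the product end of the path.

The step as a whole has a reaction energy of -52.1 kcal/mol in electronic energy between the minima at the two ends of the path at B3LYP-D3(BJ)/def2-SVP in the gas phase.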